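`Fc1cccc([CH2:9][OH:7])c1.COC[C:6](C)=[O:2]`

Which groups sit on the reacting atoms? C9 in `Fc1cccc([CH2:9][OH:7])c1` carries the hydroxyl group O7-H7, the hydrogen H9 and an aromatic ring with fluorine in the meta position. C6 in `COC[C:6](C)=[O:2]` is a ketone carbon, double-bonded to O2 and flanked by a methyl group and a methoxymethyl group. The full step is `Fc1cccc([CH2:9][OH:7])c1.COC[C:6](C)=[O:2]>>Fc1cccc([CH:9]=[O:7])c1.COC[C@H:6](C)[OH:2]`.

The step drawn here, read from left to right, is an uncatalysed transfer of two hydrogens from an alcohol to a carbonyl group.

Which bonds must change? H9-C9 and O7-H7 break; H9-C6 and H7-O2 form. C9-O7 rises to a double bond, and C6-O2 drops to a single bond. The two products are an aldehyde and a secondary alcohol.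

What would one expect from these structures? The forecaster judged the transfer demanding. The forecaster reasoned that no metal centre or base was present to polarise the hydroxyl group and activate the carbonyl group. It thought the hydride would have to move between two carbons pushed apart by their substituents. It expected the charges on the carbons and oxygens to find no stabilisation from any solvent. The forecaster argued that the ring should help the departing hydride a little and that the fluorine should blunt that help. It expected the reaction to lean slightly uphill, because a ketone carbonyl should be more stable than an aldehyde carbonyl. It mistakenly thought the fluorinated ring would do nothing to favour oxidation at the benzylic carbon, when in fact the ring stabilises the new carbonyl group by conjugation.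

How high is the barrier? The level is ωB97M-V/def2-TZVP//B3LYP-D3(BJ)/def2-SVP in the gas phase, the energies are given in electronic energy and a barrier is counted from the separated molecules, unless something else is named. The calculation arrives at a barrier of 25.1 kcal/mol at ωB97M-V/def2-TZVP//B3LYP-D3(BJ)/def2-SVP in the gas phase, in electronic energy, above the separated molecules. The blind forecast of 42.0 kcal/mol for the barrier in electronic energy above the separated molecules at ωB97M-V/def2-TZVP//B3LYP-D3(BJ)/def2-SVP in the gas phase came out 16.9 kcal/mol too high.

Where else can the count begin? The minimum at the reactant end of the path is a starting point of its own. The saddle point then stands at a barrier of 35.9 kcal/mol at ωB97M-V/def2-TZVP//B3LYP-D3(BJ)/def2-SVP in the gas phase, in electronic energy, above the complex of the two partners. The gap between the two zeros can also be read at the level of the geometries. Counted from the complex of the two partners the barrier in electronic energy at B3LYP-D3(BJ)/def2-SVP in the gas phase is 14.7 kcal/mol higher than counted from the separated molecules. One caution: in a basis of this size each partner borrows the other's basis functions once the two are close, which lowers the complex and the transition state by a few kcal/mol against the separated molecules (basis-set superposition).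

What happens when the geometries stay and the method changes? Five methods can be set side by side on the same structures.

On the geometries optimised at B3LYP-D3(BJ)/def2-SVP, the saddle point's and those of the minima on both sides, the barrier in electronic energy above the separated molecules in the gas phase comes to 15.1 kcal/mol at B3LYP-D3(BJ)/def2-SVP, 22.1 kcal/mol at M06-2X/6-31G(d), 23.7 kcal/mol at ωB97X-D/6-311+G(d,p), 24.2 kcal/mol at ωB97X-D/def2-TZVP and 25.1 kcal/mol at ωB97M-V/def2-TZVP. Each method can then be held against the level of the geometries. In the first comparison, set against B3LYP-D3(BJ)/def2-SVP, M06-2X/6-31G(d)//B3LYP-D3(BJ)/def2-SVP raises the barrier, counted from the separated molecules, by 7.0 kcal/mol; both barriers are in electronic energy in the gas phase. In the second, set against B3LYP-D3(BJ)/def2-SVP, ωB97X-D/6-311+G(d,p)//B3LYP-D3(BJ)/def2-SVP raises the barrier, counted from the separated molecules, by 8.6 kcal/mol; both barriers are in electronic energy in the gas phase. In the third, set against B3LYP-D3(BJ)/def2-SVP, ωB97X-D/def2-TZVP//B3LYP-D3(BJ)/def2-SVP raises the barrier, counted from the separated molecules, by 9.1 kcal/mol; both barriers are in electronic energy in the gas phase.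

Where does the step lead? The path has a 3.9 kcal/mol reaction energy at ωB97M-V/def2-TZVP//B3LYP-D3(BJ)/def2-SVP in the gas phase, in electronic energy, between the minima at the two ends of the path. It also has a 4.1 kcal/mol reaction energy at B3LYP-D3(BJ)/def2-SVP in the gas phase, in electronic energy, between the minima at the two ends of the path. The molecules show a -2.0 kcal/mol reaction energy at ωB97M-V/def2-TZVP//B3LYP-D3(BJ)/def2-SVP in the gas phase, in electronic energy, between the separate, relaxed molecules of the two sides. The blind forecast of 3.0 kcal/mol for the reaction energy in electronic energy between the separate, relaxed molecules of the two sides at ωB97M-V/def2-TZVP//B3LYP-D3(BJ)/def2-SVP in the gas phase came out 5.0 kcal/mol too high.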